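`C[C:5]#[N+:2][C-:3](Cl)[C:4](C)=[O:1]`

Methyl groups sit on C5 and C4, and a chlorine atom sits on C3, in `C[C:5]#[N+:2][C-:3](Cl)[C:4](C)=[O:1]>>C[c:5]1[n:2][c:3](Cl)[c:4](C)[o:1]1`. As drawn, from left to right, this step is a ring closure of a C-acyl nitrile ylide to an oxazole.

What joins these atoms in the reactant? C5 is bonded to N2 by a triple bond, and N2 bears the positive charge. C3 bears the negative charge and is bonded to both N2 and C4. C4 is the carbonyl carbon of an acetyl group, double-bonded to O1.

Which bonds change? C5-O1 forms. C4-O1 drops to a single bond, C3-C4 rises to a double bond, and C5-N2 drops to a double bond.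

What is new in the product? `C[c:5]1[n:2][c:3](Cl)[c:4](C)[o:1]1` is a five-membered ring with no formal charges, and C5 now bears O1, N2 and its methyl group.

Gas phase, electronic energies, barriers from the reactant at its lowest located minimum; the geometries come from B3LYP-D3(BJ)/def2-SVP. From B3LYP/def2-SVP to B3LYP-D3(BJ)/def2-SVP this step's barrier goes from 3.2 kcal/mol to 2.5 kcal/mol: by -0.7 kcal/mol. In its class the 53 steps computed alike have a median move of -0.8 kcal/mol; eight of ten are found in the span from -1.3 kcal/mol to -0.2 kcal/mol: this step lies inside that span. For a next step computed alike expect the barrier at B3LYP-D3(BJ)/def2-SVP within 0.6 kcal/mol of its barrier at B3LYP/def2-SVP plus the class's median: for eight of ten or more of the counted steps the allowance was enough. With nothing added this step's barriers at B3LYP/def2-SVP and at B3LYP-D3(BJ)/def2-SVP lie 0.7 kcal/mol apart; counting the median in, the sum is 2.4 kcal/mol, the distance 0.1 kcal/mol: within the allowance. This step is one of the 53 steps counted.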